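The bonds to be made and broken between the labelled atoms stand in the reaction as drawn, `C=C/[CH:8]=[N+:4](/C)[O-:6].FC(F)(F)C[C:5]#[CH:1]>>C=C[C@@H:8]1[N:4](C)[O:6][CH:1]=[C:5]1CC(F)(F)F`. As drawn, from left to right, this step is a 1,3-dipolar cycloaddition of a nitrone to an alkyne. Two bonds form, C8-C5 and O6-C1. No bond breaks outright as drawn: C8-N4 drops to a single bond, and C5-C1 drops to a double bond. In the nitrone, C8 carries one hydrogen and a vinyl group, and N4 carries a methyl group and O6; N4 bears the positive formal charge and O6 the negative one. The alkyne is terminal: C1 carries a hydrogen, and C5 carries a methylene group that ends in a trifluoromethyl group. In the product, N4, O6, C1, C5 and C8 make up a five-membered ring, and the molecule bears no formal charges. C8 is a stereocentre in this ring as drawn. All barriers rest on electronic energies from B3LYP-D3(BJ)/def2-SVP; as its zero a barrier has the separated molecules; the structures are the gas-phase ones throughout, and a solvent model is laid on them in single-point calculations. This step's barrier stands at 8.2 kcal/mol in the gas phase and at 10.9 kcal/mol in a conductor-like polarizable continuum model of toluene, a shift of +2.7 kcal/mol with the change of medium. Taking the 474 counted steps of the class together, this change of medium moves the barrier by +2.1 kcal/mol in the median; +1.3 kcal/mol to +2.7 kcal/mol covers eight of ten steps; this step, itself counted, lies at the upper edge of that span. For a further step that belongs to this class, the barrier in the conductor-like model of toluene is estimated as the one in the gas phase plus 2.1 kcal/mol; that estimate has a margin of 0.8 kcal/mol (so far does the span reach from its median); that margin is on the change of medium alone. On the present step 8.2 kcal/mol plus 2.1 kcal/mol comes out at 10.3 kcal/mol; the calculation in the conductor-like model of toluene gives 10.9 kcal/mol, and that leaves 0.6 kcal/mol, inside the margin; with nothing added the gap would be 2.7 kcal/mol.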